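`CC[C:1]1=[CH:8][S:5][C:2](C)(C)[CH:4]=[CH:6]1>>CC/[C:1]([CH:8]=[S:5])=[CH:6]/[CH:4]=[C:2](C)C`

`C[C:2]1(C)[CH:4]=[CH:6][C:1]([N+](=O)[O-])=[CH:8][S:5]1>>C[C:2](C)=[CH:4]/[CH:6]=[C:1](/[N+](=O)[O-])[CH:8]=[S:5]`

Taken from left to right as drawn, each of the two reactions is a six-electron ring opening of a 2H-thiopyran, in which the bond from sulfur to the saturated ring carbon breaks, to an open-chain thiocarbonyl compound with a cis middle double bond.

One group separates the two reactions: the ethyl member carries an ethyl group on C1, and the nitro member carries a nitro group on C1. The left-hand side of each reaction is a six-membered ring of five carbons and one sulfur, running C1, C8, S5, C2, C4, C6 and back to C1, with two methyl groups on the saturated carbon C2. The right-hand side of each is an open chain of the same six atoms, with S5 at one end and C2, bearing the two methyl groups, at the other. Both reactions make the same bond changes. S5-C2 is lost. S5-C8, C2-C4 and C6-C1 each rises to a double bond. C4-C6 and C1-C8 each drops to a single bond. The changed group sits directly on C1 on both sides of each reaction, and C1 is an atom whose bonds change: C6-C1 and C1-C8 both end there. On the left-hand side C1 is a ring carbon, and on the right-hand side it is a chain carbon bonded to C8 and C6. C1 is bonded to neither S5 nor C2, the two atoms of the lost bond: C8 stands between C1 and S5, and C6 and C4 stand between C1 and C2.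

At neither level is a structure relaxed again: reactants and products stand as optimised at B3LYP-D3(BJ)/def2-SVP; for both members the reaction energy is taken between the reactant and the product, each at its lowest located minimum, right-hand side less left-hand side; a difference of 1.0 kcal/mol or less is too close to call; above that, the lower reaction energy is the more negative or less positive one; the four reaction energies are electronic energies, computed for the gas phase.

The ethyl member's reaction energy at B3LYP-D3(BJ)/def2-SVP amounts to 10.5 kcal/mol, the nitro member's to 13.7 kcal/mol, so that the ethyl member lies 3.2 kcal/mol lower.

For the reaction energy at B3LYP-D3(BJ)/def2-TZVP the calculation returns 10.3 kcal/mol for the ethyl member and 14.4 kcal/mol for the nitro member, so that the ethyl member lies 4.1 kcal/mol lower.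

On paper, the nitro member's reaction forwards and the ethyl member's backwards add up to an exchange, whose energy is the nitro member's reaction energy less the ethyl member's.

From B3LYP-D3(BJ)/def2-SVP to B3LYP-D3(BJ)/def2-TZVP, -0.2 kcal/mol is the shift of the ethyl member's reaction energy and +0.7 kcal/mol that of the nitro member's; the difference between the two changes by 0.9 kcal/mol, from +3.2 kcal/mol to +4.1 kcal/mol.

The count for this class covers 263 pairs built from 242 reactions: the median shift of a reaction energy is 0.6 kcal/mol in size, the median change of a difference 0.4 kcal/mol; eight in ten differences change by 0.7 kcal/mol or less; of 222 pairs with a lower member at B3LYP-D3(BJ)/def2-SVP, that member is still the lower at B3LYP-D3(BJ)/def2-TZVP in 216, the other one in none, and the call is too close in 6; the pairs counted for the class include this pair.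

For one more pair from the class, the difference at B3LYP-D3(BJ)/def2-SVP serves as the estimate at B3LYP-D3(BJ)/def2-TZVP, to within 0.7 kcal/mol eight times out of ten; the lower member stays the lower in 216 of 222 pairs that can be ranked; one reaction energy alone shifts by 0.6 kcal/mol in the median, more than the 0.4 kcal/mol of a difference but short of double; the 0.7 kcal/mol reflects how the differences scatter, not how accurate either level is.

This pair's own difference changes by 0.9 kcal/mol between the two settings, outside the rule's 0.7 kcal/mol; and the ethyl member keeps the lower reaction energy from B3LYP-D3(BJ)/def2-SVP to B3LYP-D3(BJ)/def2-TZVP.

How often such an estimate holds was counted on some computed cases of the class; for further cases it may hold less often.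

The reaction energies are better taken from ωB97M-V/def2-TZVP, which on the same geometries gives +17.5 kcal/mol for the ethyl member and +20.7 kcal/mol for the nitro member.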